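`CC(C)[C:2](C(C)C)=[C:9]=O.C[C:5]#[CH:7]`

Two isopropyl groups sit on C2 of the ketene `CC(C)[C:2](=[C:9]=O)C(C)C`, and C2 is double-bonded to C9, the middle carbon of the ketene, which also carries the oxygen. Each isopropyl group is attached to C2 through its branching carbon, which carries one hydrogen and two methyl groups. In the alkyne `[CH:7]#[C:5]C`, a methyl group sits on C5 and a hydrogen sits on C7, the terminal carbon. The whole step as drawn is `CC(C)[C:2](C(C)C)=[C:9]=O.C[C:5]#[CH:7]>>CC(C)[C:2]1(C(C)C)[C:9](=O)[CH:7]=[C:5]1C`. The step drawn here, read from left to right, is a [2+2] cycloaddition of a ketene with an alkyne to a cyclobutenone. Two new carbon-carbon bonds form: C2-C5 joins the carbon with the two isopropyl groups to the alkyne carbon with the methyl group, and C9-C7 joins the middle carbon of the ketene to the alkyne carbon with the hydrogen. C2-C9, a double bond in the ketene, drops to a single bond. C7-C5, a triple bond in the alkyne, is a double bond in the product. The product `CC1=CC(=O)C1(C(C)C)C(C)C` has a four-membered ring. Barriers are told in electronic energy, at B3LYP-D3(BJ)/def2-SVP; a barrier is counted from the separated molecules; the structures are the gas-phase ones throughout, and a solvent model is laid on them in single-point calculations. In the gas phase this step's barrier is 21.4 kcal/mol; in a conductor-like polarizable continuum model of toluene it is 20.1 kcal/mol, and the shift is -1.3 kcal/mol. Looking at all 102 counted steps of this class, the median of the shifts is -0.9 kcal/mol, and -1.5 kcal/mol to -0.2 kcal/mol is the span of eight in ten; this step, itself counted, lies within that span. With a further step of the class in view, the class's rule gives that step's barrier in the conductor-like model of toluene as the one in the gas phase less 0.9 kcal/mol; the margin that goes with the estimate is 0.7 kcal/mol (so far does the span reach from its median); no error of a continuum model is in that margin, only the spread of the shift; at 0.7 kcal/mol the margin is over half of the median's 0.9 kcal/mol: the rule says which way the barrier shifts rather than how far. On the present step 21.4 kcal/mol less 0.9 kcal/mol comes out at 20.5 kcal/mol, and the calculation in the conductor-like model of toluene has 20.1 kcal/mol, a distance of 0.4 kcal/mol, inside the margin; with nothing taken off the gap would be 1.3 kcal/mol. With the geometries unchanged, a better level, ωB97M-V/def2-TZVP, gives this step a gas-phase barrier of 30.2 kcal/mol.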